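`CC[c:1]1[nH][n:6][c:4](C)[cH:2]1`

Student: How far does the barrier of this step move when the level of theory is changed?

Tutor: Look at the region in which the bonds change. At the saddle point the reacting atoms C1 and N6 form a ring of three atoms with the bridging nitrogen, and it closes through C1-N6, the one new bond of the step. The starting molecule is `CCc1cc(C)n[nH]1`, with labels `CC[c:1]1[nH][n:6][c:4](C)[cH:2]1`. C1 carries the ethyl group, C4 carries the methyl group, C2 lies between them, and N6 is bonded to C4 and to the nitrogen that bears hydrogen. In the product `CC[C:1]12N[N:6]1[C:4](C)=[CH:2]2`, C1 is joined to both nitrogens, so a small ring of C1 and the two nitrogens shares the new bond with a four-membered ring made of C1, C2, C4 and N6. As drawn, C4-C2 rises to a double bond in the product.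

Now the energies need a convention: barriers are counted from the minimum at the reactant end of the path; unless something else is named they are given in electronic energy, in the gas phase, at B3LYP-D3(BJ)/def2-SVP. The saddle point and the minima on both sides were optimised at that level, and every other level is a single point on those structures. What does the dispersion term do to the barrier? Which way, and by how much, does each of the other two levels shift it?

Take the dispersion term as the opening comparison: at B3LYP-D3(BJ)/def2-SVP, in electronic energy, the D3(BJ) dispersion term moves the barrier, counted from the minimum at the reactant end of the path, by 0.3 kcal/mol, which counts as about the same. Going on to the next level, set against B3LYP-D3(BJ)/def2-SVP, M06-2X/def2-TZVP//B3LYP-D3(BJ)/def2-SVP lowers the barrier, counted from the minimum at the reactant end of the path, by 3.5 kcal/mol, both in electronic energy in the gas phase. For the remaining one, set against B3LYP-D3(BJ)/def2-SVP, ωB97M-V/def2-TZVP//B3LYP-D3(BJ)/def2-SVP lowers the barrier, counted from the minimum at the reactant end of the path, by 5.6 kcal/mol, both in electronic energy in the gas phase.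

With the shifts told, here are the barriers themselves in that order of levels: keeping the structures of the saddle point and of the minima on both sides as B3LYP-D3(BJ)/def2-SVP gave them, the barrier in electronic energy above the minimum at the reactant end of the path in the gas phase is 107.1 kcal/mol at B3LYP-D3(BJ)/def2-SVP, 106.8 kcal/mol at B3LYP/def2-SVP, 103.6 kcal/mol at M06-2X/def2-TZVP and 101.4 kcal/mol at ωB97M-V/def2-TZVP.

What of the energy between the two ends of the path? At the geometry's own level the step has an 83.5 kcal/mol reaction energy in electronic energy between the minima at the two ends of the path at B3LYP-D3(BJ)/def2-SVP in the gas phase. Leaving out the dispersion term, the calculation finds an 83.0 kcal/mol reaction energy in electronic energy between the minima at the two ends of the path at B3LYP/def2-SVP//B3LYP-D3(BJ)/def2-SVP in the gas phase. The third level yields a 77.0 kcal/mol reaction energy in electronic energy between the minima at the two ends of the path at M06-2X/def2-TZVP//B3LYP-D3(BJ)/def2-SVP in the gas phase. The fourth comes out with a 76.6 kcal/mol reaction energy in electronic energy between the minima at the two ends of the path at ωB97M-V/def2-TZVP//B3LYP-D3(BJ)/def2-SVP in the gas phase.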